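On seeing an alkoxide next to a primary bromide, the forecaster thought of a bimolecular substitution at a saturated carbon. The drawn reaction is `CC(C)[O-:1].C1CC1[CH2:7][Br:6]>>CC(C)[O:1][CH2:7]C1CC1.[Br-:6]`. In it the oxygen O1 carries a formal negative charge and sits on a carbon with two methyl groups, while C7 is a methylene carbon joined to Br6 on one side and to a three-membered ring on the other. O1-C7 forms, C7-Br6 breaks, and bromide leaves as a free anion. Partner A is `CC(C)[O-:1]`, which bears O1, and partner B is `[Br:6][CH2:7]C1CC1`, which bears Br6 and C7.

The forecaster reasoned that the alkoxide is a strong nucleophile whose two methyl groups would add some cost on approach. It reasoned that the small ring next to C7 would do little to block the attack from the side opposite the bromine. Bromide was thought to be a good leaving group whose charge would be accommodated by the polar medium. The forecaster assumed that the anion in the starting complex is only weakly attached to the bromide, so that the barrier should come from the reorganisation of the bonds at the methylene carbon. On the geometry, the forecaster argued that a strong nucleophile meeting a good leaving group should give a symmetric, central transition state. Both changing bonds were expected to stand midway between their end values, with the carbon-bromine bond stretched and the carbon-oxygen bond already close.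

The geometry of the saddle point comes next, beginning with the new bond. The optimised structure has O1-C7 at 2.49 Å at the transition state, against O1-C7 at 1.43 Å at the product end of the path. For this distance, the blind forecast of 2.05 Å for O1-C7 at the transition state came out 0.44 Å too short. The leaving group starts with C7-Br6 at 2.02 Å at the reactant end of the path, and the saddle point shows C7-Br6 at 2.35 Å at the transition state. The forecast of 2.45 Å for C7-Br6 came out 0.10 Å too long, which counts as a hit. The three reacting atoms make an angle O1-C7-Br6 of 152° at the transition state, and the structure is characterised by a single imaginary frequency of 296i cm-1.

How far each bond has come is a matter of bond orders, for which a convention is needed: by bond order is meant the Wiberg bond order in the IAO basis, by charge the IAO charge, at B3LYP-D3(BJ)/ma-def2-SVP (with p functions on hydrogen). In the calculation, O1-C7 has covered 16% of the way to its product bond order at the transition state, and C7-Br6 has covered 37% of the way to its product bond order. Over both bonds, the two forming and breaking bonds have made 27% of their change in bond order on average. As to where the saddle point lies on the path, the blind forecast that the transition state would be central does not hold: the saddle point is early.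

What remains is the height of the saddle point, and the convention for energies is this: unless something else is named, an energy here is an electronic energy at M06-2X/def2-TZVP on geometries from B3LYP-D3(BJ)/ma-def2-SVP (with p functions on hydrogen) in a conductor-like polarizable continuum model of acetonitrile, and a barrier is counted from the complex of the two partners; the geometries were optimised in that medium too. Counted from free partners, the calculation gives a barrier in electronic energy above the separated molecules at B3LYP-D3(BJ)/ma-def2-SVP (with p functions on hydrogen) in a conductor-like polarizable continuum model of acetonitrile that comes to 3.9 kcal/mol. Split into parts, the 0.0 kcal/mol of electronic energy to distort partner A, the 8.2 kcal/mol of electronic energy to distort partner B and the electronic interaction energy of -4.3 kcal/mol between them add up to the barrier of 3.9 kcal/mol in electronic energy above the separated molecules at B3LYP-D3(BJ)/ma-def2-SVP (with p functions on hydrogen) in a conductor-like polarizable continuum model of acetonitrile. Between its two end points the step has a reaction energy in electronic energy between the minima at the two ends of the path at M06-2X/def2-TZVP//B3LYP-D3(BJ)/ma-def2-SVP (with p functions on hydrogen) in a conductor-like polarizable continuum model of acetonitrile that comes to -52.3 kcal/mol. The climb from the complex is a barrier in electronic energy above the complex of the two partners at M06-2X/def2-TZVP//B3LYP-D3(BJ)/ma-def2-SVP (with p functions on hydrogen) in a conductor-like polarizable continuum model of acetonitrile that comes to 10.0 kcal/mol. Concerning this height, the blind forecast of 18.0 kcal/mol for the barrier in electronic energy above the complex of the two partners at M06-2X/def2-TZVP//B3LYP-D3(BJ)/ma-def2-SVP (with p functions on hydrogen) in a conductor-like polarizable continuum model of acetonitrile came out 8.0 kcal/mol too high.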